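Look at what sits around the reacting atoms: `C[N:2]1[C:1](=[O:9])[C:4](=[O:6])[CH:3]=[C:10]1c1ccc(Br)cc1>>C/[N:2]=[C:10](\c1ccc(Br)cc1)[CH:3]=[C:4]=[O:6].[C-:1]#[O+:9]`. The left side holds a five-membered ring. N2 carries a methyl group, C10 carries a bromophenyl group, and C3 bears a single hydrogen. C1 and C4 stand next to each other, and each is a carbonyl carbon, C1 with O9 and C4 with O6. Which bonds have to go? C1 is bonded to N2 and to C4, and both N2-C1 and C1-C4 break. C1 leaves with O9. As drawn, from left to right, this step is a loss of carbon monoxide from a pyrrole-2,3-dione to an imidoylketene. What stays behind is an open chain: N2-C10 rises to a double bond, C3-C10 drops to a single bond and C4-C3 rises to a double bond.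

What would you pay for that, and what would you get back? The forecaster reasoned that two sigma bonds would be lost. It expected repayment from the triple bond of carbon monoxide, the new pi bond to nitrogen and the cumulated pi bonding of the ketene. It judged that this repayment would fall short, so the products should end uphill of the reactant. The forecaster reasoned that the bond between the two carbonyl carbons would be weak. It thought that conjugation with the aryl ring would ease the loss as well.

How high is the climb, then? Barriers are counted from the reactant at its lowest located minimum; unless something else is named they are given in electronic energy, in the gas phase, at ωB97M-V/def2-TZVP//B3LYP-D3(BJ)/def2-SVP. The step has to get over a 43.1 kcal/mol barrier in electronic energy above the reactant at its lowest located minimum at ωB97M-V/def2-TZVP//B3LYP-D3(BJ)/def2-SVP in the gas phase. The blind forecast of 33.0 kcal/mol for the barrier in electronic energy above the reactant at its lowest located minimum at ωB97M-V/def2-TZVP//B3LYP-D3(BJ)/def2-SVP in the gas phase was 10.1 kcal/mol too low.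

What do other levels give? On the geometries optimised at B3LYP-D3(BJ)/def2-SVP, the saddle point's and those of the minima on both sides, the barrier in electronic energy above the reactant at its lowest located minimum in the gas phase comes to 45.2 kcal/mol at B3LYP-D3(BJ)/def2-SVP, 43.2 kcal/mol at B3LYP/6-31G(d), 45.0 kcal/mol at M06-2X/6-31G(d), 46.3 kcal/mol at ωB97X-D/def2-TZVP and 43.1 kcal/mol at ωB97M-V/def2-TZVP. You can read two of those against the geometry's own level. Set against B3LYP-D3(BJ)/def2-SVP, B3LYP/6-31G(d)//B3LYP-D3(BJ)/def2-SVP lowers the barrier, counted from the reactant at its lowest located minimum, by 2.0 kcal/mol, both in electronic energy in the gas phase. In the second comparison, set against B3LYP-D3(BJ)/def2-SVP, M06-2X/6-31G(d)//B3LYP-D3(BJ)/def2-SVP moves the barrier, counted from the reactant at its lowest located minimum, by 0.2 kcal/mol, which counts as about the same, both in electronic energy in the gas phase.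

Now put a continuum around the molecule: what does the solvent do? Going from the gas phase to a conductor-like polarizable continuum model of toluene at B3LYP-D3(BJ)/def2-SVP, in electronic energy, raises the barrier, counted from the reactant at its lowest located minimum, by 2.9 kcal/mol. In the second model of that solvent, going from the gas phase to the SMD (solvation model based on density) continuum model of toluene at B3LYP-D3(BJ)/def2-SVP, in electronic energy, raises the barrier, counted from the reactant at its lowest located minimum, by 4.6 kcal/mol. The next solvent gets the same two treatments. In the first, going from the gas phase to a conductor-like polarizable continuum model of acetonitrile at B3LYP-D3(BJ)/def2-SVP, in electronic energy, raises the barrier, counted from the reactant at its lowest located minimum, by 5.4 kcal/mol. In the second, going from the gas phase to the SMD (solvation model based on density) continuum model of acetonitrile at B3LYP-D3(BJ)/def2-SVP, in electronic energy, raises the barrier, counted from the reactant at its lowest located minimum, by 7.0 kcal/mol.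

Where does the step lead? The path ends with a reaction energy of 28.7 kcal/mol in electronic energy between the minima at the two ends of the path at ωB97M-V/def2-TZVP//B3LYP-D3(BJ)/def2-SVP in the gas phase. The same path shows a reaction energy of 37.9 kcal/mol in electronic energy between the minima at the two ends of the path at B3LYP-D3(BJ)/def2-SVP in the gas phase. The separate molecules give a reaction energy of 30.8 kcal/mol in electronic energy between the separate, relaxed molecules of the two sides at ωB97M-V/def2-TZVP//B3LYP-D3(BJ)/def2-SVP in the gas phase. The blind forecast of 8.0 kcal/mol for the reaction energy in electronic energy between the separate, relaxed molecules of the two sides at ωB97M-V/def2-TZVP//B3LYP-D3(BJ)/def2-SVP in the gas phase was 22.8 kcal/mol too low.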